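`CC(C)[C:5]#[N+:3][O-:9].CCN(C)[C:8]#[N:2]`

This case is best opened at the drawn structures. On one side stands a nitrile oxide: C5 carries an isopropyl group and is triple-bonded to N3, which bears a formal positive charge, and N3 is joined to O9, which bears a formal negative charge. On the other side stands a cyano group, with C8 triple-bonded to N2; C8 sits on a nitrogen atom that holds one ethyl and one methyl group. C5 and C8 each bear one substituent, and that substituent stays in place on the way to the product. The reaction as drawn is `CC(C)[C:5]#[N+:3][O-:9].CCN(C)[C:8]#[N:2]>>CCN(C)[c:8]1[o:9][n:3][c:5](C(C)C)[n:2]1`.

As drawn, from left to right, this step is a 1,3-dipolar cycloaddition of a nitrile oxide to a cyano group.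

Two bonds form: C5-N2 joins the carbon of the nitrile oxide to the nitrogen of the cyano group, and O9-C8 joins the oxygen of the nitrile oxide to the carbon of the cyano group. The product ring has five atoms: C5, N3, O9, C8 and N2. The drawing holds triple bonds at C5-N3 and N2-C8 on the left, and the ring on the right holds those pairs of atoms as ring bonds. The structures leave open how high the climb is, where on the path the transition state stands, and how the two new bonds share out their change.

Following the path calls for two conventions. The level is B3LYP-D3(BJ)/def2-SVP in the gas phase, the energies are given in electronic energy and a barrier is counted from the complex of the two partners, unless something else is named. By bond order is meant the Wiberg bond order in the IAO basis, by charge the IAO charge.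

The atoms to look at are C5 and N2 in one pair, O9 and C8 in the other: 3% into the stretch of the path in which the bonds change, the electronic energy at B3LYP-D3(BJ)/def2-SVP in the gas phase stands at 12.3 kcal/mol above the complex of the two partners; C5-N2 is 2.34 Å long (bond order 0.08), O9-C8 is 2.59 Å long (0.06).

How high is the climb? It comes out as a barrier of 16.8 kcal/mol above the complex of the two partners, in electronic energy at B3LYP-D3(BJ)/def2-SVP in the gas phase. Beside that value stands a barrier of 18.2 kcal/mol above the complex of the two partners, in electronic energy at ωB97M-V/def2-TZVP//B3LYP-D3(BJ)/def2-SVP in the gas phase.

Where on the path does the transition state lie? In the calculation, 27% of the stretch of the path in which the bonds change lies before the transition state. How far have the two forming bonds changed in bond order at that saddle point? The two forming bonds have made 20% of their change in bond order at the transition state, on average: by that measure (under 40% early, over 60% late) it is early; where it lies on the way, in per cent of the stretch, is another measure.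

Do C5-N2 and O9-C8 change together or one after the other? Along the path O9-C8 lags behind C5-N2. At what point is each of these two bonds half changed? C5-N2 is half changed at 45% of the stretch of the path in which the bonds change, and O9-C8 is half changed at 64% of that stretch. In the computed profile, the path has a single stage.

Once more C5-N2 and O9-C8 are the bonds to look at: 99% into the stretch of the path in which the bonds change, the electronic energy at B3LYP-D3(BJ)/def2-SVP in the gas phase stands at 44.2 kcal/mol below the complex of the two partners; C5-N2 is 1.40 Å long (bond order 1.19), O9-C8 is 1.44 Å long (1.03).

The point at 99% of that stretch is not the path's end: its energy stands 11.3 kcal/mol above the minimum at the product end of the path. The calculation finds a -55.5 kcal/mol reaction energy between the minima at the two ends of the path, in electronic energy at B3LYP-D3(BJ)/def2-SVP in the gas phase.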